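In `O=[C:1]=[CH:4]Br.COC(=O)OC[CH:5]=[O:9]>>COC(=O)OC[C@@H:5]1[C@@H:4](Br)[C:1](=O)[O:9]1`, a bromine and a hydrogen sit on C4 of the ketene, and the neighbouring C1 bears a doubly bonded oxygen. In the other partner, C5 is an aldehyde carbon: it bears a hydrogen, the doubly bonded O9, and a methylene group bound to the oxygen of a methyl carbonate. As drawn, from left to right, this step is a [2+2] cycloaddition of a ketene with a carbonyl compound to a beta-lactone.

The left side holds two separate molecules, the ketene `O=[C:1]=[CH:4]Br` and the aldehyde `COC(=O)OC[CH:5]=[O:9]`. The right side holds one molecule, `COC(=O)OC[C@H:5]1[O:9][C:1](=O)[C@@H:4]1Br`, built on a four-membered ring of three carbons and one oxygen. Two bonds form. The new bond C4-C5 joins the bromine-bearing carbon of the ketene to the aldehyde carbon, and the new bond C1-O9 joins the central carbon of the ketene to the aldehyde oxygen. No bond is lost outright: C4-C1 drops to a single bond, and C5-O9 drops to a single bond. On the product side, C1 bears two oxygens, O9 in the ring and a doubly bonded oxygen outside it. C4 and C5 are neighbouring ring carbons, each drawn as a stereocentre: C4 with its bromine and hydrogen, C5 with its hydrogen and the methylene group.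

The energies are electronic, in the gas phase; reaction energies are differences between the separate, relaxed molecules of the two sides; only the level of the energy changes: the geometries are those of B3LYP-D3(BJ)/def2-SVP. This step's reaction energy is -32.4 kcal/mol at B3LYP/def2-SVP and -37.9 kcal/mol at B3LYP-D3(BJ)/def2-SVP; that is a shift of -5.5 kcal/mol. For this class (383 counted steps), shifts run from -7.2 kcal/mol to -4.3 kcal/mol in eight cases of ten, with a median of -5.6 kcal/mol; this step is among those counted and lies inside that span. With a further step of this class in hand, the reaction energy at B3LYP-D3(BJ)/def2-SVP is estimated as the one at B3LYP/def2-SVP less 5.6 kcal/mol, allowing 1.6 kcal/mol (how far the span above reaches from its median); what the margin covers is the shift's spread among the counted steps, not the error of either level. For this step the rule yields -32.4 kcal/mol less 5.6 kcal/mol, that is -38.0 kcal/mol, against -37.9 kcal/mol at B3LYP-D3(BJ)/def2-SVP, 0.1 kcal/mol away, inside the margin.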